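`CC(=O)c1ccc(-c2cc[n:7][c:3]([N:6]=[N+:4]=[N-:9])c2)cc1`

How high is the barrier of this step, and how does its value depend on the kind of energy and the level of theory? The azide group sits on C3, and C3 is bonded to the ring nitrogen N7 of a pyridine. The azide chain runs N6, N4, N9 outward from C3, so N9 is its terminal nitrogen. A phenyl ring carrying an acetyl group stands on the pyridine carbon opposite N7. The step as drawn is `CC(=O)c1ccc(-c2cc[n:7][c:3]([N:6]=[N+:4]=[N-:9])c2)cc1>>CC(=O)c1ccc(-c2cc[n:7]3[c:3](c2)[n:6][n:4][n:9]3)cc1`. The one new bond is N7-N9. The product carries a five-membered ring of four nitrogens and one carbon, fused to the pyridine. The step drawn here, read from left to right, is an azide-tetrazole ring closure.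

The forecaster reasoned that the lone pair of N7 would attack N9. It assumed that the lowest minimum of the reactant would have the azide turned away from N7. That turn should fold a small rotational cost into the barrier. The acetylphenyl group was thought to reduce the nucleophilicity of N7 slightly and to raise the barrier a little. The forecaster expected the same group to make the closure less exothermic. The forecaster judged that the new sigma bond and the new ring should outweigh the lost linearity of the azide and the changed pyridine. The forecaster concluded that the step would run downhill.

Putting a height on the climb needs a convention: barriers are counted from the reactant at its lowest located minimum; unless something else is named they are given in electronic energy, in the gas phase, at ωB97M-V/def2-TZVP//B3LYP-D3(BJ)/def2-SVP. The calculation finds a 20.2 kcal/mol barrier in electronic energy above the reactant at its lowest located minimum at ωB97M-V/def2-TZVP//B3LYP-D3(BJ)/def2-SVP in the gas phase. On the height of the saddle point, the blind forecast of 22.0 kcal/mol for the barrier in electronic energy above the reactant at its lowest located minimum at ωB97M-V/def2-TZVP//B3LYP-D3(BJ)/def2-SVP in the gas phase lies 1.8 kcal/mol over the calculated value and counts as a hit.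

Now the kinds of energy, beginning from that bare electronic value. With the zero-point term included, the saddle point has a 19.6 kcal/mol barrier in electronic energy with zero-point energy above the reactant at its lowest located minimum at ωB97M-V/def2-TZVP//B3LYP-D3(BJ)/def2-SVP in the gas phase. The enthalpy of activation is the enthalpy difference between the saddle point and the reactant, which corrects the electronic energy difference for zero-point and thermal energy and the pressure-volume term. Enthalpy comes out as a 19.0 kcal/mol barrier in enthalpy above the reactant at its lowest located minimum at ωB97M-V/def2-TZVP//B3LYP-D3(BJ)/def2-SVP in the gas phase. At the geometry's own level, going from electronic energy to enthalpy at B3LYP-D3(BJ)/def2-SVP in the gas phase lowers the barrier, counted from the reactant at its lowest located minimum, by 1.2 kcal/mol. Next comes a 20.5 kcal/mol barrier in free energy (harmonic, 1 atm) above the reactant at its lowest located minimum at ωB97M-V/def2-TZVP//B3LYP-D3(BJ)/def2-SVP in the gas phase. Treating the low modes after Grimme gives a 20.3 kcal/mol barrier in free energy (low modes after Grimme, 1 atm) above the reactant at its lowest located minimum at ωB97M-V/def2-TZVP//B3LYP-D3(BJ)/def2-SVP in the gas phase. The molar standard state gives a 20.5 kcal/mol barrier in free energy (harmonic, 1 M) above the reactant at its lowest located minimum at ωB97M-V/def2-TZVP//B3LYP-D3(BJ)/def2-SVP in the gas phase. With the Grimme treatment, that standard state gives a 20.3 kcal/mol barrier in free energy (low modes after Grimme, 1 M) above the reactant at its lowest located minimum at ωB97M-V/def2-TZVP//B3LYP-D3(BJ)/def2-SVP in the gas phase.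

The geometries can also stay fixed while the method changes. Keeping the structures of the saddle point and of the minima on both sides as B3LYP-D3(BJ)/def2-SVP gave them, the barrier in electronic energy above the reactant at its lowest located minimum in the gas phase is 20.7 kcal/mol at B3LYP-D3(BJ)/def2-SVP, 21.0 kcal/mol at ωB97X-D/6-311+G(d,p), 21.9 kcal/mol at ωB97X-D/def2-TZVP and 20.2 kcal/mol at ωB97M-V/def2-TZVP. Set against the geometry's own level, going from B3LYP-D3(BJ)/def2-SVP to ωB97X-D/6-311+G(d,p)//B3LYP-D3(BJ)/def2-SVP, in electronic energy in the gas phase, moves the barrier, counted from the reactant at its lowest located minimum, by 0.4 kcal/mol, which counts as about the same. In the same comparison, going from B3LYP-D3(BJ)/def2-SVP to ωB97X-D/def2-TZVP//B3LYP-D3(BJ)/def2-SVP, in electronic energy in the gas phase, raises the barrier, counted from the reactant at its lowest located minimum, by 1.2 kcal/mol.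

The step leads to the tetrazole. The path ends with a reaction energy in electronic energy between the minima at the two ends of the path at B3LYP-D3(BJ)/def2-SVP in the gas phase that comes to 1.5 kcal/mol. The closure shows a reaction energy in electronic energy between the minima at the two ends of the path at ωB97M-V/def2-TZVP//B3LYP-D3(BJ)/def2-SVP in the gas phase that comes to -4.0 kcal/mol. The two sides show a reaction energy in electronic energy between the separate, relaxed molecules of the two sides at ωB97M-V/def2-TZVP//B3LYP-D3(BJ)/def2-SVP in the gas phase that comes to -4.0 kcal/mol. The blind forecast of -4.0 kcal/mol for the reaction energy in electronic energy between the separate, relaxed molecules of the two sides at ωB97M-V/def2-TZVP//B3LYP-D3(BJ)/def2-SVP in the gas phase is exactly the calculated value and counts as a hit.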